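Look at the board with me: `c1cc(ccc1Cn1c(CCCC)c[c:8](c([N+](=O)[O-])c1=O)[O-:4])-c1c(-c2n[nH]nn2)cccc1.C=C[CH2:6][Br:1]>>C=C[CH2:6][O:4][c:8]1c([N+](=O)[O-])c(n(c(c1)CCCC)Cc1ccc(-c2c(cccc2)-c2n[nH]nn2)cc1)=O.[Br-:1]`. What does the forecaster think on seeing these structures? The forecaster judged the oxido oxygen O4 to be a poor nucleophile. It reasoned that the negative charge was spread from O4 into the pyridone ring and onto the nitro group and the ring carbonyl. The forecaster inferred a very stabilized and only weakly basic anion. It argued that drawing the charge back onto O4 would cost energy.

What would help? The forecaster thought the neighbouring vinyl group and the good leaving group should both help, but it judged that this delocalized anion should still need more than a simple phenoxide. The step was expected to be close to thermoneutral, and the forecaster expected a barrier of real height from that reasoning.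

And where should the saddle point lie? The forecaster pictured it as central to slightly late, because the nucleophile was weak and the step nearly thermoneutral. It expected C6-Br1 to be stretched well beyond its normal length, and it guessed a length for the forming O4-C6 bond too.

Now read the drawing once more, you and I together: O4-C6 forms and C6-Br1 breaks, and the bromine leaves as bromide. As drawn, the step is a halide displacement at carbon by an aryloxide.

Time for the calculation. OrbMol v2 (a neural network potential) yielded energies and geometries. Gas-phase free energy (low modes after Grimme, 298 K, 1 atm) is meant, counted from the complex of the two partners, where nothing else is named.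

How high is the step? The computed step has a barrier of 12.5 kcal/mol. The blind guess of 21.0 kcal/mol for the barrier ended up 8.5 kcal/mol too high. The path started from one starting conformer.

What does the saddle point look like? Its geometry has O4-C6-Br1 at 166° in the transition structure. Now take the leaving group. The bond to bromine shows C6-Br1 measuring 1.99 Å at the path's reactant end and a C6-Br1 distance of 2.52 Å at the saddle. The guess of 2.40 Å for C6-Br1 lay 0.12 Å too short.

How do the bonds look by another measure? GFN2-xTB yielded the Wiberg bond orders and the charges. You can read a C6-Br1 bond order of 0.45 at the transition state, beside a C8-O4 bond order of 1.39. And the new bond on the oxygen? The computation gives an O4-C6 bond order of 0.26. The distances on that side are an O4-C6 distance of 1.45 Å at the path's end and an O4-C6 distance of 2.09 Å in the transition structure. The forecast of 1.98 Å for O4-C6 lay 0.11 Å too short. The potential mimics ωB97M-V in def2-TZVPD.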